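In the reactant `CCOC(=O)c1ccc(NC2CCCCC2)c(N(C[CH:3]=[CH2:8])C(=O)OC)[c:9]1`, the radical centre C9 stands on a benzene ring between the carbon bearing the ethyl ester group and the carbon bearing the carbamate nitrogen. That nitrogen carries a methoxycarbonyl group and the allyl group, whose alkene carbons are C3 and C8; a cyclohexylamino group sits on the next ring carbon. The product is `CCOC(=O)c1ccc(NC2CCCCC2)c2[c:9]1[C@H:3]([CH2:8])CN2C(=O)OC`. Read left to right, the step is a five-membered ring closure by an aryl radical on an allyl group. C3-C9 forms and C8-C3 turns into a single bond, and C8 is the radical centre of the product.

From the structures alone, the forecaster reasoned that an aryl radical was very reactive and would form a strong bond to carbon. The forecaster expected an early transition state, with C3-C9 long and the alkene only slightly stretched. The forecaster reasoned that the allyl group had to stand roughly perpendicular to the ring plane for the alkene to reach C9. It expected that alignment to cost little. It expected the ester group beside C9 to add a slight cost as well. The forecaster guessed that the demands of the five-membered ring would slightly shorten the forming bond.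

The optimised geometries give C3-C9 measuring 2.34 Å in the transition structure, set beside a C3-C9 length of 1.53 Å at the product end of the path. The blind guess of 2.32 Å for C3-C9 at the saddle point proved 0.02 Å too short. For the alkene carbons, the computation returns C8-C3 of length 1.32 Å at the reactant end of the path, a C8-C3 distance of 1.34 Å in the transition structure and a C8-C3 distance of 1.49 Å at the product end of the path.

How high is the climb? The neural network potential OrbMol v2 supplied the geometries and energies. For the energies, counting starts at the minimum at the start of the path, with gas-phase electronic energy. The closure of C3-C9 faces a 1.5 kcal/mol barrier. The blind guess of 6.0 kcal/mol for the barrier turned out 4.5 kcal/mol too high. The balance of the step is a reaction energy of -35.1 kcal/mol, from the first minimum to the last. One starting conformer stands behind the barrier. The potential aims to copy ωB97M-V/def2-TZVPD.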